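Trust nothing that has not been drawn: the first reaction is `OC1O[CH:4](O)[C:8]1(O)[OH:9]>>OC(O[CH2:4]O)[C:8](O)=[O:9]`, and the second reaction is `N[C:2](=O)[CH2:7][C@H:1]1C[O:10]1>>N[C:2](=O)[O:10]C[CH:1]=[CH2:7]`. Between the hydroxylated oxetane that opens to a carboxylic acid and the epoxide amide that rearranges to an allyl carbamate, which barrier stands higher in electronic energy, and what becomes of the gap between the two on the way to free energy?

Begin with the reactant of the first reaction and walk round its ring instead of trusting a name. The ring holds four atoms: an unlabelled carbon, an unlabelled oxygen, C4 and C8, in that order, with C8 closing back onto the unlabelled carbon. That makes an oxetane, with three ring carbons and one ring oxygen. The unlabelled ring carbon carries one hydroxyl group and one hydrogen. C4 carries the same pair and sits between the ring oxygen and C8. C8 carries no hydrogen at all: it bears two hydroxyl groups on the one carbon, and one of these is O9 with its hydrogen H9. Count again to be sure: four hydroxyl groups, two hydrogens on carbon, five oxygens, three carbons.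

Now the product, and the same check. There is no ring left. The unlabelled carbon still holds its hydroxyl group and its hydrogen, and the former ring oxygen still joins it to C4. C4 now stands at the end of the chain with a hydroxyl group and two hydrogens, one of them the former H9. C8 stays bonded to the unlabelled carbon, keeps one hydroxyl group and has O9 doubly bonded to it, and that is a carboxylic acid group.

Next, the bonds that must change. C4-C8 breaks, and with it the oxetane opens. O9-H9 breaks as well. C4-H9 forms, so the hydrogen that sat on oxygen ends up on carbon. C8-O9 rises to a double bond. That is one bond formed, two broken and one raised in order, and at the transition state C4, H9, O9 and C8 form a ring of four atoms. Nothing happens at the unlabelled carbon: its three heavy neighbours are the same at both ends. New at the end are a carboxylic acid group and a C4 with two hydrogens; gone are the ring and the pair of hydroxyl groups on C8.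

The second reaction needs the same scrutiny. Its reactant has a ring of three atoms: C1, an unlabelled methylene carbon and O10, which makes an epoxide. C1 bears one hydrogen, and the drawing marks it as a stereocentre. Outside the ring C1 is bonded to C7, a methylene carbon, and C7 to C2. C2 is the carbon of a primary amide group, with an amino group and a doubly bonded oxygen. Count the hydrogens: two on nitrogen, five on carbon. Four carbons, one nitrogen and two oxygens complete the molecule.

The product again has no ring, and the chain has been rebuilt. O10 now stands between C2 and the unlabelled methylene carbon, so C2 bears nitrogen and two oxygens, which is a carbamate group. That methylene carbon stays bonded to C1, and C1 is doubly bonded to C7, a terminal methylene: the three carbons make an allyl group on O10. The stereocentre at C1 is gone, and the nitrogen with its two hydrogens is untouched.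

Again the changes can be named one by one. C1-O10 breaks, and the epoxide opens. C2-C7 breaks, which parts the amide carbon from the chain. C2-O10 forms, so the oxygen that sat in the ring ends up on the carbonyl carbon. C7-C1 rises to a double bond. Again that is one bond formed, two broken and one raised in order, and at the transition state C2, C7, C1 and O10 form a ring of four atoms. Of the three bonds of the epoxide ring, one breaks and two remain.

The two drawings meet in three points: in each a ring opens, a carbon-carbon single bond is cut, and an open chain comes out with a new double bond. Where they part is just as plain. The ring of the first reaction has four atoms and that of the second has three. The new double bond joins carbon to oxygen in the first reaction and carbon to carbon in the second. The first reaction ends in an acid group, the second in a carbamate group and an alkene. Nitrogen appears only in the second reaction, and the first reaction carries eight heavy atoms against seven. Put the two drawings side by side and one or more of the bonds that form or break in the first reaction end at a hydrogen atom, in the second reaction none does; both start from one molecule and end as one; the two are paired because their electronic barriers lie within 5.0 kcal/mol, their heavy atoms within three, they share no molecule and are not of one class.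

All barriers here stand at ωB97M-V/def2-TZVP on geometries from B3LYP-D3(BJ)/def2-SVP in the gas phase; each barrier is counted from the minimum at the reactant end of the path. Temperature 298.15 K; zero-point and thermal terms from a frequency calculation at B3LYP-D3(BJ)/def2-SVP.

The barrier of the first reaction, kind by kind, in kcal/mol: 68.0 (electronic energy), 64.4 (with zero-point energy), 64.1 (enthalpy), 64.6 (free energy, harmonic, 1 atm), 64.7 (free energy, low modes after Grimme, 1 M).

The second reaction's barrier in kcal/mol: electronic energy 63.7; with zero-point energy 61.5; enthalpy 61.3; free energy (harmonic, 1 atm) 62.9; free energy (low modes after Grimme, 1 M) 62.2.

Moving the standard state from 1 atm to 1 M leaves both free-energy barriers as they are: in each reaction one species goes in and one saddle point comes out. What is left of the last step once the standard state is set aside, about 0.0 in the first reaction and about -0.7 kcal/mol in the second, is the low modes' treatment after Grimme.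

In electronic energy the first reaction's barrier is the higher by 4.3 kcal/mol, in free energy (low modes after Grimme, 1 M) by 2.5 kcal/mol: the gap has shrunk by 1.8 kcal/mol. Zero-point energy changes the first reaction's barrier less the second's by -1.4, the step to enthalpy by -0.1, the step to free energy by -1.1 and the last step by +0.8 kcal/mol: -1.8 kcal/mol in all, from +4.3 kcal/mol in electronic energy to +2.5 kcal/mol in free energy (low modes after Grimme, 1 M); a plus raises the first reaction's barrier against the second's. The largest of the four parts is that of zero-point energy; among pairs of this kind (a hydrogen at the changing bonds in one reaction alone; both from one molecule to one) drawn as this one is, computed alike, in which one step leads at all, it is that step in 74 of every 100; what zero-point energy gives, the last step takes back in part. With zero-point energy the first reaction's barrier changes by -3.6 and the second reaction's by -2.2 kcal/mol: the lower step, by 1.4 kcal/mol, is the first reaction's.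

O9-H9 sits on C8, the ring carbon that carries the two hydroxyl groups in the oxetane as drawn. In the calculation, the first reaction has six modes above 2,500 cm-1 in the reactant and five at the saddle point; the second has seven and seven; in both the first count equals the number of bonds to hydrogen atoms; O9-H9, the one bond to hydrogen that breaks in the first reaction, stands beside one such mode that is missing at its saddle point; the second reaction has no bond to hydrogen that breaks and keeps every such mode. The hydrogens on the other hydroxyl groups of the first reaction and on the nitrogen and carbons of the second keep their places in the drawings, and in the calculation the modes above 2,500 cm-1 move the first reaction's barrier by -5.5 and the second's by 0.0 kcal/mol: the first reaction's part is the lower by 5.5 kcal/mol; all other modes together move the first's by +1.9 and the second's by -2.2 kcal/mol. Of the two drawings, the oxetane's alone carries a hydrogen that moves, and in this pair, as in 79 of 100 of its kind, the lower zero-point step is that of the reaction with a hydrogen among the atoms whose bonds form or break; here every pair of the kind is counted, whichever step leads, and only the two zero-point steps are compared. The modes above 2,500 cm-1 are the stretches of the bonds to hydrogen; in the first reaction the hydrogen whose bond breaks has no such stretch at the saddle point, and that stretch's zero-point energy comes off the barrier; all other modes together take back 4.1 kcal/mol of the 5.5 kcal/mol that the modes above 2,500 cm-1 put between the two zero-point steps.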